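The forecaster could see the two drawn reactants, the product, the bonds that change and the method to be used; it could see no number from the calculation. The reactants are `NC1C[NH:7][C:4]1(N)[OH:9]` and `C[N:8]=[CH2:6]`, and the single product is `C[N:8]([CH3:6])[NH:7]CC(N)[C:4](N)=[O:9]`. In the four-membered ring of the first reactant, C4 is bonded to the ring nitrogen N7, to an amino group and to the hydroxyl oxygen O9, which bears H9. The second reactant holds a double bond between N8 and the methylene carbon C6. Set beside the product, the drawings show four bonds to be made or lost: C6-H9 forms, N8-N7 forms, O9-H9 breaks and N7-C4 breaks. The ring is thereby opened. In the product C4 and O9 make up the carbonyl of an amide group, and C6 is a methyl carbon on N8. The six reacting atoms form a ring at the transition state.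

The forecaster reasoned that C4 should readily release N7 and collapse to a carbonyl, and it thought that the opening of the small ring would add to that drive. It pictured a cyclic shift of electrons around the six atoms, and it judged that such a ring would be a comfortable arrangement. The forecaster argued that the two amino groups would help the developing carbonyl and the departing nitrogen, and it expected this to bring the barrier down. Against that, the forecaster thought that joining two nitrogen atoms would be costly, and that moving a hydrogen from oxygen to carbon would be costly as well. The forecaster assumed that an amide product without the small ring would make the step release energy, which it thought would pull the transition state toward the reactants. With four bonds changing at once, it nevertheless expected the hydrogen to sit about equally between O9 and C6, somewhat closer to the oxygen, and it guessed a central transition state.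

The geometry of the saddle point comes next. The calculation gives lengths of 1.31 Å for C6-H9 and 1.93 Å for N8-N7 and 1.36 Å for O9-H9 and 1.59 Å for N7-C4 at the transition state. For the electronic side of the same picture, by bond order is meant the Wiberg bond order in the IAO basis, by charge the IAO charge, at B3LYP-D3(BJ)/def2-SVP on the data set's geometries. On the transferred hydrogen: O9-H9 has made 59% of its change in bond order at the transition state, and C6-H9 has made 55% of its change in bond order. On the two bonds at N7: N8-N7 has made 50% of its change in bond order, and N7-C4 has made 20% of its change in bond order. Over all four, on average the four forming and breaking bonds stand at 46% of their change in bond order. The remaining two links of the six-membered ring show a C4-O9 bond order of 1.16 and a C6-N8 bond order of 1.28.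

Now the energies: what follows is electronic energy at B3LYP-D3/TZVP in the gas phase wherever nothing else is named, with each barrier counted from the separate reactants, each as the data set optimised it on its own. The RGD1 data set gives the energies, at B3LYP-D3/TZVP; ours, on the set's geometries, are the bond orders and charges, at B3LYP-D3(BJ)/def2-SVP; the set assigned the saddle point to this reaction with a trained classifier, and it reports no path followed from it at a DFT level. The calculation gives a 61.8 kcal/mol barrier in electronic energy at B3LYP-D3/TZVP in the gas phase (above the separate reactants, each as the data set optimised it on its own). Between the two sides it gives a -32.3 kcal/mol reaction energy in electronic energy at B3LYP-D3/TZVP in the gas phase (between the molecules of the two sides, each as the data set optimised it on its own). For the way back it gives a reverse barrier of 94.1 kcal/mol in electronic energy at B3LYP-D3/TZVP in the gas phase (above the product as the data set optimised it on its own).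

The verdicts can be taken item by item. On the barrier: the blind forecast of 38.0 kcal/mol for the barrier in electronic energy at B3LYP-D3/TZVP in the gas phase (above the separate reactants, each as the data set optimised it on its own) was 23.8 kcal/mol too low. On the position of the transition state: the blind forecast that the transition state would be central holds: this is a central transition state. On the forming bond to hydrogen: the blind forecast of 1.40 Å for C6-H9 at the transition state was 0.09 Å too long, which counts as a hit. On the breaking bond to hydrogen: the forecast of 1.20 Å for O9-H9 was 0.16 Å too short.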